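Two small molecules meet here, and the groups on their reacting atoms can be read directly from the drawing. In `C/[C:3](c1ccc(C#N)cc1)=[S+:6]\[O-:8]` the carbon C3 carries a methyl group and a para-cyanophenyl ring. It is double-bonded to S6, which bears a formal positive charge, and S6 is bonded in turn to O8, which bears a formal negative charge. The atoms C3, S6 and O8 make a chain with carbon at one end and oxygen at the other. In `C[C:2]#[C:9]Br` the triple bond joins C2, which carries a methyl group, to C9, which carries bromine. The two ends of the triple bond are distinct, and two orientations are open.

Each orientation closes a five-membered ring of C3, S6, O8, C2 and C9. In both, C3-S6 drops to a single bond and the triple bond ends as the ring double bond. Two bonds form on each path, and the paths differ in the partners. On the path named bromo-bearing carbon at carbon, C3-C9 forms and O8-C2 forms: `C/[C:3](c1ccc(C#N)cc1)=[S+:6]\[O-:8].C[C:2]#[C:9]Br>>C[C@:3]1(c2ccc(C#N)cc2)[S:6][O:8][C:2](C)=[C:9]1Br`. This gives `C[C:2]1=[C:9](Br)[C@@:3](C)(c2ccc(C#N)cc2)[S:6][O:8]1`, where bromine stands on the ring carbon attached to C3 and the methyl group on the ring carbon attached to O8. On the path named bromo-bearing carbon at oxygen, C3-C2 forms and O8-C9 forms: `C/[C:3](c1ccc(C#N)cc1)=[S+:6]\[O-:8].C[C:2]#[C:9]Br>>C[C@:3]1(c2ccc(C#N)cc2)[S:6][O:8][C:9](Br)=[C:2]1C`. This gives `C[C:2]1=[C:9](Br)[O:8][S:6][C@:3]1(C)c1ccc(C#N)cc1`, where bromine stands on the ring carbon attached to O8.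

What would the structures alone lead one to expect? The forecaster pictured a ring closure with C3 and O8 as the termini of a dipole. The forecaster reasoned that the cyano group would draw electron density out of this dipole, and that the alkyne would be the electron-richer partner. It thought that the bromine lone pairs would push density toward C2, and that C9 would be left as the end accepting density. It argued that C3 would behave as a carbon nucleophile (probably a mistake, since the nucleophilic end of such a dipole is usually the oxygen), and that it should pair with C9 as the end best able to carry negative character. On that premise, the forecaster judged that the opposite pairing would be a mismatch with the polarization of the dipole. The forecaster expected that the path joining C3 to C9 would have the lower barrier, and it guessed a value for the gap between the two barriers.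

Unless something else is named, an energy here is an electronic energy at ωB97M-V/def2-TZVP on geometries from B3LYP-D3(BJ)/def2-SVP in the gas phase, and a barrier is counted from the separated molecules. As to the ordering of the two paths, the blind forecast that the bromo-bearing carbon at carbon path would have the lower barrier holds: the barrier in electronic energy above the separated molecules at ωB97M-V/def2-TZVP//B3LYP-D3(BJ)/def2-SVP in the gas phase on the bromo-bearing carbon at carbon path, 20.0 kcal/mol, is lower than that on the bromo-bearing carbon at oxygen path, 23.7 kcal/mol. The blind forecast of 2.0 kcal/mol for the gap by which the bromo-bearing carbon at carbon path would lie below the other, both barriers taken in electronic energy above the separated molecules at ωB97M-V/def2-TZVP//B3LYP-D3(BJ)/def2-SVP in the gas phase, came out 1.7 kcal/mol too small, which counts as a hit.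

The saddle points themselves come next, and on each path the reacting atoms form a ring of five atoms. By bond order is meant the Wiberg bond order in the IAO basis, at B3LYP-D3(BJ)/def2-SVP. Taking the path that joins C3 to C9, the optimised structure has 2.29 Å for C3-C9 and 2.17 Å for O8-C2 at the transition state of the bromo-bearing carbon at carbon path. C3-C9 has made 30% of its change in bond order, and O8-C2 has made 26% of its change in bond order. On the other side of the fork, the saddle point shows 2.32 Å for C3-C2 and 2.11 Å for O8-C9 at the transition state of the bromo-bearing carbon at oxygen path. C3-C2 has made 29% of its change in bond order, and O8-C9 has made 28% of its change in bond order. The transition state is early in both paths.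

With both saddle points in hand, the barrier in electronic energy above the separated molecules at ωB97M-V/def2-TZVP//B3LYP-D3(BJ)/def2-SVP in the gas phase of the bromo-bearing carbon at carbon path lies 3.7 kcal/mol below that of the bromo-bearing carbon at oxygen path. The bromo-bearing carbon at carbon path is favoured over the bromo-bearing carbon at oxygen path, of the paths computed. Turning to the two ring products, the reaction energy in electronic energy between the separate, relaxed molecules of the two sides at ωB97M-V/def2-TZVP//B3LYP-D3(BJ)/def2-SVP in the gas phase on the bromo-bearing carbon at oxygen path, -51.1 kcal/mol, is higher than that on the bromo-bearing carbon at carbon path, -54.8 kcal/mol. A second set of barriers comes from the geometry calculations themselves: the barrier in electronic energy above the separated molecules at B3LYP-D3(BJ)/def2-SVP in the gas phase on the bromo-bearing carbon at carbon path, 10.6 kcal/mol, is lower than that on the bromo-bearing carbon at oxygen path, 14.1 kcal/mol.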